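`C/[CH:5]=[CH:7]\[CH2:8][O:9]/[CH:1]=[CH:2]/C#N`

The bonds that change lie in a chain of six atoms, C1, C2, C5, C7, C8 and O9, and at the saddle point these reacting atoms form a ring of six in a chair shape. The reactant `C/[CH:5]=[CH:7]\[CH2:8][O:9]/[CH:1]=[CH:2]/C#N` is an open chain. O9 is joined on one side to the methylene carbon C8 and on the other to C1. C1 is doubly bonded to C2, and C2 carries the cyano group. Beyond C8 comes the double bond between C7 and C5, and C5 carries a methyl group. The product `C[C@H:5]([CH:7]=[CH2:8])[C@@H:2](C#N)[CH:1]=[O:9]` shows what the step has to achieve. C2-C5 forms, joining the two carbon ends of the chain, and O9-C8 breaks. C1-O9 rises to a double bond and makes C1 an aldehyde carbon. C8-C7 rises to a double bond and leaves C8 as a terminal methylene end. C2-C1 drops to a single bond, and C7-C5 drops to a single bond. C2 and C5 both end as stereocentres, each with four different neighbours, and the whole reaction reads `C/[CH:5]=[CH:7]\[CH2:8][O:9]/[CH:1]=[CH:2]/C#N>>C[C@H:5]([CH:7]=[CH2:8])[C@@H:2](C#N)[CH:1]=[O:9]`.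

The structures say which bonds change; they are silent on the energy. How high does the saddle point lie above the reactant? What does the step release or cost overall? How does each answer depend on the level at which the energy is evaluated? A convention is needed before any number: barriers are counted from the reactant at its lowest located minimum; unless something else is named they are given in electronic energy, in the gas phase, at B3LYP-D3(BJ)/def2-SVP. The saddle point and the minima on both sides were optimised at that level, and every other level enters as a single point on those structures.

At the level of the geometries the calculation finds a barrier in electronic energy above the reactant at its lowest located minimum at B3LYP-D3(BJ)/def2-SVP in the gas phase that comes to 26.1 kcal/mol. The accompanying balance is a reaction energy in electronic energy between the separate, relaxed molecules of the two sides at B3LYP-D3(BJ)/def2-SVP in the gas phase that comes to -8.8 kcal/mol.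

The next level by name yields a barrier in electronic energy above the reactant at its lowest located minimum at B3LYP/6-31G(d)//B3LYP-D3(BJ)/def2-SVP in the gas phase that comes to 29.6 kcal/mol. Set against the level of the geometries, in electronic energy in the gas phase, the change from B3LYP-D3(BJ)/def2-SVP to B3LYP/6-31G(d)//B3LYP-D3(BJ)/def2-SVP raises the barrier, counted from the reactant at its lowest located minimum, by 3.5 kcal/mol. Its balance between the two sides is a reaction energy in electronic energy between the separate, relaxed molecules of the two sides at B3LYP/6-31G(d)//B3LYP-D3(BJ)/def2-SVP in the gas phase that comes to -5.7 kcal/mol.

A further level in the series gives a barrier in electronic energy above the reactant at its lowest located minimum at M06-2X/def2-TZVP//B3LYP-D3(BJ)/def2-SVP in the gas phase that comes to 33.0 kcal/mol. Here in electronic energy in the gas phase, the change from B3LYP-D3(BJ)/def2-SVP to M06-2X/def2-TZVP//B3LYP-D3(BJ)/def2-SVP raises the barrier, counted from the reactant at its lowest located minimum, by 6.9 kcal/mol. For the overall change the single points return a reaction energy in electronic energy between the separate, relaxed molecules of the two sides at M06-2X/def2-TZVP//B3LYP-D3(BJ)/def2-SVP in the gas phase that comes to -8.8 kcal/mol.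

The remaining level has a barrier in electronic energy above the reactant at its lowest located minimum at ωB97X-D/6-311+G(d,p)//B3LYP-D3(BJ)/def2-SVP in the gas phase that comes to 30.8 kcal/mol. For this comparison, in electronic energy in the gas phase, the change from B3LYP-D3(BJ)/def2-SVP to ωB97X-D/6-311+G(d,p)//B3LYP-D3(BJ)/def2-SVP raises the barrier, counted from the reactant at its lowest located minimum, by 4.7 kcal/mol. The step closes there with a reaction energy in electronic energy between the separate, relaxed molecules of the two sides at ωB97X-D/6-311+G(d,p)//B3LYP-D3(BJ)/def2-SVP in the gas phase that comes to -12.2 kcal/mol.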